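`N#Cc1cccc([C:7](=[O:4])[SiH3:1])c1`

Three groups meet at C7 on the left side of `N#Cc1cccc([C:7](=[O:4])[SiH3:1])c1>>N#Cc1cccc([C:7][O:4][SiH3:1])c1`: the aromatic ring, the oxygen O4 held by a double bond, and the silyl group attached through Si1.

As drawn, from left to right, this step is a 1,2-shift of silicon from carbon to oxygen in an acylsilane.

The left-hand molecule is built on a six-membered benzene ring with two substituents in a meta relationship, the cyano group and the acylsilane carbon C7. A single ring carbon bearing one hydrogen separates the two substituted ring positions. The ring carbon bonded to C7 carries no hydrogen, and each of its two ring neighbours carries one. In this molecule, Si1 is bonded to C7 and three hydrogens, and O4 has C7 as its sole partner.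

On the right-hand side, Si1-O4 is a new bond and Si1-C7 is gone. C7-O4 drops to a single bond. O4 is now bonded to both C7 and Si1, and Si1 has O4 and three hydrogens as its partners. The right-hand molecule is a neutral siloxycarbene: as drawn, C7 has two bonds, one to the ring carbon and one to O4, and it carries no hydrogen. Neither side shows a formal charge.

Electronic energies in the gas phase are used throughout; by reaction energy is meant the difference between the reactant and the product, each at its lowest located minimum; the geometries come from B3LYP-D3(BJ)/def2-SVP and stay the same at both levels.

This step's reaction energy is 30.9 kcal/mol at B3LYP/def2-SVP and 32.7 kcal/mol at B3LYP-D3(BJ)/def2-SVP, a shift of +1.8 kcal/mol.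

In this class, with 105 steps counted, the median shift is +1.8 kcal/mol and eight of ten fall between +0.9 kcal/mol and +2.8 kcal/mol; among those counted, this step lies inside that span.

On a further step of the class, its reaction energy at B3LYP/def2-SVP plus 1.8 kcal/mol stands for the one at B3LYP-D3(BJ)/def2-SVP, with a margin of 1.0 kcal/mol, as far as that span reaches from the median; it is the shift's spread that the margin measures: how near either level comes to the true value is another matter.

Worked on this step, 30.9 kcal/mol plus 1.8 kcal/mol makes 32.7 kcal/mol: the value at B3LYP-D3(BJ)/def2-SVP, to the tenth.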